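Which bonds have to be made and broken in `COc1ccc([C-:2]([CH:7]=[CH2:8])[N+:4](C)=[CH2:5])cc1>>COc1ccc([C:2]2=[CH:7][CH2:8][CH2:5][N:4]2C)cc1`, among the atoms C2, N4, C5, C7 and C8? As drawn, from left to right, this step is a 1,5-electrocyclisation of a C-vinyl azomethine ylide.

What does the reactant hold at these atoms? C2 carries the formal negative charge and three groups: the vinyl group of C7 and C8, the nitrogen N4, and an aryl ring with a methoxy group para to C2. N4 carries the formal positive charge, a methyl group, and a double bond to C5. These five atoms make an open chain, C8, C7, C2, N4, C5, with a methylene carbon at each end.

What else sits on the chain? C7 bears one hydrogen, and C5 and C8 bear two each. The aryl ring and the methyl group stand on inner atoms of the chain, C2 and N4, and both end carbons carry hydrogen alone.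

Which bonds change? The two ends of the chain join: C5-C8 forms, and it is the one new bond of the step. The other three bonds stay between their atoms and change order. N4-C5 drops to a single bond, C7-C8 drops to a single bond, and C2-C7 rises to a double bond.

What is new in the product, `COc1ccc([C:2]2=[CH:7][CH2:8][CH2:5][N:4]2C)cc1`? It has a five-membered ring of C2, C7, C8, C5 and N4, with one double bond in the ring, and it carries no formal charge. C5 and C8 are now neighbouring ring methylene carbons, C2 bears the aryl ring at one end of the ring double bond, and N4 is a neutral ring nitrogen bearing the methyl group.

Barriers from the reactant at its lowest located minimum, in electronic energy, in the gas phase, on geometries optimised at B3LYP-D3(BJ)/def2-SVP. This step's barrier is 10.7 kcal/mol at M06-2X/def2-TZVP and 8.7 kcal/mol at ωB97M-V/def2-TZVP: it moves by -2.0 kcal/mol. The 93 steps of its class computed alike show -1.6 kcal/mol in the median for that change, eight of ten between -2.4 kcal/mol and -1.4 kcal/mol: this step lies inside that span. In eight of ten or more of these steps the class's median, added to the barrier at M06-2X/def2-TZVP, gave the barrier at ωB97M-V/def2-TZVP to within 0.8 kcal/mol: on a next step of the class computed alike allow for that much. This step's own sum, 9.1 kcal/mol, misses its barrier at ωB97M-V/def2-TZVP by 0.4 kcal/mol: within the allowance; without the median added the miss is 2.0 kcal/mol; this step is itself among the 93 steps counted.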